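Which bonds have to be made and which broken in `COC/[CH:9]=[CH:8]\[CH2:1][N:7]=[N+:2]=[N-:5]>>COC[C@H:9]([CH:8]=[CH2:1])[N:5]=[N+:2]=[N-:7]`?

As drawn, from left to right, this step is a [3,3]-sigmatropic shift of an allylic azide (Winstein rearrangement).

N5-C9 is the new bond, and N7-C1 is lost. The reactant is an open chain: C9 bears a methoxymethyl group and is joined to C8 by a cis double bond, and C1 is a methylene carbon between C8 and the azide group, attached through N7. Within that azide group, N2 is the central nitrogen with the formal positive charge, and N5 is the far end with the formal negative charge. On the product side the azide group is attached to C9 through N5, and N7 is its far end and bears the negative charge. C8-C9 drops to a single bond and C1-C8 rises to a double bond, with C1 as the methylene end of a vinyl group. C9 carries four different groups, hydrogen, methoxymethyl, vinyl and azide, and is drawn as a stereocentre.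

One set of geometries, optimised at B3LYP-D3(BJ)/def2-SVP, serves both levels; a reaction energy is the difference between the reactant and the product, each at its lowest located minimum; all energies are electronic energies in the gas phase. At M06-2X/def2-TZVP this step's reaction energy is -0.8 kcal/mol; at ωB97M-V/def2-TZVP it is -1.3 kcal/mol: a shift of -0.5 kcal/mol. Over 108 counted steps of this class, the median shift is -0.7 kcal/mol, with eight of ten between -1.0 kcal/mol and -0.1 kcal/mol; this step is among those counted and lies inside that span. For a further step in this class, take 0.7 kcal/mol off its reaction energy at M06-2X/def2-TZVP to estimate the one at ωB97M-V/def2-TZVP, with a margin of 0.6 kcal/mol, that span's farthest reach from its median; it is the shift's spread that the margin measures: how near either level comes to the true value is another matter. On this step: -0.8 kcal/mol less 0.7 kcal/mol gives -1.5 kcal/mol, against -1.3 kcal/mol at ωB97M-V/def2-TZVP, 0.2 kcal/mol away, inside the margin.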